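Picture what the forecaster had on the desk: the drawn structures, the list of bonds that change, and the questions. It had no number from any calculation. You are in the same seat for a moment, so look with me at the reaction, `C=[CH:8][NH:5][C:1](C)(N)[CH2:9]C>>C=[C-:8]/[NH+:5]=[C:1](\C)N.C[CH3:9]`.

What do the drawings say? The reactant `C=[CH:8][NH:5][C:1](C)(N)[CH2:9]C` has a carbon, C1, that bears a methyl group, an amino group, an ethyl group through C9, and the nitrogen N5. N5 in turn is bonded to the vinylic carbon C8, which carries H8. Between reactant and products C1-C9 breaks, C8-H8 breaks, and C9-H8 forms. The ethyl group plus H8 gives ethane, `C[CH3:9]`. What remains is `C=[C-:8]/[NH+:5]=[C:1](\C)N`, drawn with a formal positive charge on N5 and a formal negative charge on C8. Which atoms make up the ring at the saddle point? C8, N5, C1, C9 and H8, five in all.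

Now the reasoning from the structures alone. The forecaster reasoned that a ring this small would leave the hydrogen transfer cramped, with poor overlap between the breaking and forming bonds. It thought that a vinylic hydrogen should be hard to give up, and that the negative carbon left at C8 would find no delocalisation to pay for it. The forecaster judged that the new double bond from N5 to C1 and the second amino group would help, but that they could not make up for separating charge without a medium around it. The forecaster concluded that the products should lie high above the reactant and that the barrier would be very high. From there the forecaster inferred that the saddle point should look like the products. It expected the ethyl carbon to stand well away from C1, and it expected the hydrogen to sit close to C9, at somewhat beyond a normal carbon-hydrogen distance.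

What does the calculation give for the geometry? The saddle point shows C9-H8 at 1.42 Å and C8-H8 at 1.38 Å and C1-C9 at 2.63 Å at the transition state. For how far each bond has changed you need a convention: bond orders are Wiberg bond orders in the IAO basis and charges are IAO charges, at B3LYP-D3(BJ)/def2-SVP on the data set's geometries. On the two bonds to H8: C9-H8 has made 47% of its change in bond order at the transition state, and C8-H8 has made 47% of its change in bond order. On the carbon-carbon bond: C1-C9 has made 77% of its change in bond order. Across the three: the three forming and breaking bonds have made 57% of their change in bond order on average. The bond from C1 to N5 has a say too, and the calculation gives a bond order of 1.32 for C1-N5. Where does the charge sit? The calculation gives a charge of -0.47 e on C9 and a charge of 0.25 e on C1.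

How high is the hill? A word on conventions: what follows is electronic energy at B3LYP-D3/TZVP in the gas phase wherever nothing else is named, with each barrier counted from the reactant as the data set optimised it on its own. Bond orders and charges are ours, at B3LYP-D3(BJ)/def2-SVP on the geometries of the RGD1 data set; the energies are that set's own, at B3LYP-D3/TZVP; the set assigned the saddle point to this reaction with a trained classifier, and it reports no path followed from it at a DFT level. The calculation gives a barrier of 79.7 kcal/mol in electronic energy at B3LYP-D3/TZVP in the gas phase (above the reactant as the data set optimised it on its own). For the two sides it gives a reaction energy of 55.0 kcal/mol in electronic energy at B3LYP-D3/TZVP in the gas phase (between the molecules of the two sides, each as the data set optimised it on its own). For the back reaction it gives a reverse barrier in electronic energy at B3LYP-D3/TZVP in the gas phase (above the separate products, each as the data set optimised it on its own) that comes to 24.7 kcal/mol.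

Now take the items one by one. On the barrier: the blind forecast of 68.0 kcal/mol for the barrier in electronic energy at B3LYP-D3/TZVP in the gas phase (above the reactant as the data set optimised it on its own) was 11.7 kcal/mol too low. On the look of the saddle point: the blind forecast that the transition state would be late does not hold: this is a central transition state. On the new bond to hydrogen: the blind forecast of 1.40 Å for C9-H8 at the transition state was 0.02 Å too short, which counts as a hit. On the carbon-carbon separation: the forecast of 2.30 Å for C1-C9 was 0.33 Å too short.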